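`CC[C:1]#[N+:5][O-:9].C/[CH:6]=[CH:7]/[N+](=O)[O-]`

Five atoms make the ring in which the bonds change: C1, N5, O9, C6 and C7. C1, N5 and O9 come from one molecule, C6 and C7 from the other. The step as drawn: `CC[C:1]#[N+:5][O-:9].C/[CH:6]=[CH:7]/[N+](=O)[O-]>>CC[C:1]1=[N:5][O:9][C@H:6](C)[C@H:7]1[N+](=O)[O-]`. The step drawn here, read from left to right, is a 1,3-dipolar cycloaddition of a nitrile oxide to an alkene.

Reading the left side: C1 carries the ethyl group and is triple-bonded to N5, which holds a formal plus charge. N5 is bonded to O9, which holds a formal minus charge. In the other molecule C6 and C7 are joined by a double bond. C6 carries the methyl group and one hydrogen, C7 the nitro group and one hydrogen.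

Now the right side. All five atoms sit in one ring, and the formal charges on N5 and O9 are gone. Two new bonds close it: C1-C7 forms and O9-C6 forms. C7-C6 drops to a single bond. C1-N5 is drawn triple on the left and double on the right. O9 now stands between N5 and C6, and C1 between N5 and C7. The ethyl, methyl and nitro groups all stay on the atoms that carried them.

Conventions for these notes: what follows is electronic energy at B3LYP-D3(BJ)/def2-SVP in the gas phase, with each barrier counted from the complex of the two partners, wherever nothing else is named. Also, bond orders are Wiberg bond orders in the IAO basis. What the drawing leaves open is the path itself: where the transition state lies, how high it stands, and how much of the bond-order change is done there.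

Two labels to watch, C1-C7 and O9-C6: 1% into the stretch of the path in which the bonds change, the electronic energy at B3LYP-D3(BJ)/def2-SVP in the gas phase stands at 7.4 kcal/mol above the complex of the two partners; C1-C7 is 2.68 Å long (bond order 0.03), O9-C6 is 2.48 Å long (0.07).

Where does the transition state lie on the path? 39% of the stretch of the path in which the bonds change lies before the transition state.

How high does it stand? The calculation finds a barrier that comes to 15.9 kcal/mol above the complex of the two partners, in electronic energy at B3LYP-D3(BJ)/def2-SVP in the gas phase. Beside it stands a barrier that comes to 17.5 kcal/mol above the complex of the two partners, in electronic energy at ωB97M-V/def2-TZVP//B3LYP-D3(BJ)/def2-SVP in the gas phase.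

How much of the bond-order change in the two new bonds is done at the transition state? The two forming bonds have made 29% of their change in bond order at the transition state, on average: by that measure (under 40% early, over 60% late) it is early; where it lies on the way, in per cent of the stretch, is another measure.

Back to C1-C7 and O9-C6 once more: 97% into the stretch of the path in which the bonds change, the electronic energy at B3LYP-D3(BJ)/def2-SVP in the gas phase stands at 23.7 kcal/mol below the complex of the two partners; C1-C7 is 1.60 Å long (bond order 0.92), O9-C6 is 1.61 Å long (0.83).

In the calculation, the path goes on beyond the point at 97% of that stretch: the energy there is still 7.3 kcal/mol above the minimum at the product end of the path. The calculation gives a reaction energy of -31.0 kcal/mol between the minima at the two ends of the path, in electronic energy at B3LYP-D3(BJ)/def2-SVP in the gas phase. On the same geometries the more reliable ωB97M-V/def2-TZVP gives this step a reaction energy of -39.3 kcal/mol.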